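On seeing `C[C:9]1(O)[O:3][C:5](=O)[O:8]1`, the forecaster thought of a four-membered ring that would fall apart into two fragments. The ring is made of C9, O3, C5 and O8. C9 carries a methyl group and a hydroxyl group; C5 carries the carbonyl oxygen outside the ring. In the step C9-O8 breaks and C5-O3 breaks, and the products are `CC(=O)O` and `O=C=O`.

The forecaster reasoned that opening the small ring and forming two very stable products would give a large driving force. It reasoned that the transition state should therefore come early. On the two distances, the forecaster argued that C9 could share positive character with the lone pairs of its hydroxyl oxygen and of O3 once O8 departs. It thought that the departing unit of O8, C5 and O3 could spread negative charge over its oxygens. Breaking at C5 was expected to be the poorer choice, since the forecaster held that charge would then sit on a carbon already bonded to oxygens. C9-O8 was thus expected to be the more stretched bond at the saddle point, and C5-O3 was expected to be the less stretched one. For the barrier, the forecaster reasoned that ring opening and the polar route should help. It also thought that two sigma bonds would have to give way before the new pi bonds could compensate, so a middling value was guessed.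

Now the geometry from the calculation. The ring begins with a C9-O8 distance of 1.46 Å at the reactant end of the path and a C5-O3 distance of 1.37 Å. At the saddle point the calculation gives C9-O8 at 1.96 Å and C5-O3 at 1.61 Å at the transition state. The reacting atoms there form a ring of four atoms, and along the path the bonds change in one stage. A word on terms is needed: by bond order is meant the Wiberg bond order in the IAO basis, by charge the IAO charge, at B3LYP-D3(BJ)/def2-SVP. In these terms the calculation gives a bond order of 0.30 for C9-O8 at the transition state and a bond order of 0.57 for C5-O3. The two bonds that remain show a bond order of 1.19 for C9-O3 and a bond order of 1.41 for C5-O8. As a measure of progress, on average the two breaking bonds stand at 54% of their change in bond order. The charges on the departing oxygen are -0.40 e on O8 at the reactant end of the path and -0.50 e on O8 at the transition state.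

The remaining question is the height of the saddle point. The convention comes in a sentence of its own: unless something else is named, an energy here is an electronic energy at ωB97M-V/def2-TZVP on geometries from B3LYP-D3(BJ)/def2-SVP in the gas phase, and a barrier is counted from the minimum at the reactant end of the path. The calculation gives a barrier of 20.0 kcal/mol in electronic energy above the minimum at the reactant end of the path at ωB97M-V/def2-TZVP//B3LYP-D3(BJ)/def2-SVP in the gas phase. For the whole step it gives a reaction energy of -23.7 kcal/mol in electronic energy between the minima at the two ends of the path at ωB97M-V/def2-TZVP//B3LYP-D3(BJ)/def2-SVP in the gas phase.

The verdicts go item by item. On the bond at C9: the blind forecast of 2.05 Å for C9-O8 at the transition state came out 0.09 Å too long, which counts as a hit. On the bond at C5: the forecast of 1.75 Å for C5-O3 came out 0.14 Å too long, which counts as a hit. On the place of the saddle point along the path: the blind forecast that the transition state would be early does not hold: the saddle point is central. On the energy: the blind forecast of 24.0 kcal/mol for the barrier in electronic energy above the minimum at the reactant end of the path at ωB97M-V/def2-TZVP//B3LYP-D3(BJ)/def2-SVP in the gas phase came out 4.0 kcal/mol too high.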